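Start with the structures as drawn. The hydrogen member is `C/[N:5]=[C:8](N)/[CH:1]=[CH:6]/C`, the hydroxy member `C/[N:5]=[C:8](N)/[C:1](O)=[CH:6]/C`. Each is a chain of four reacting atoms, N5, C8, C1 and C6. N5 carries a methyl group, C8 an amino group, C6 a methyl group and a hydrogen. The one change sits on C1, which carries hydrogen in one member and a hydroxy group in the other. C1 is an inner atom of the chain, joined directly to C6.

In both members C6-N5 forms and closes a ring of four atoms. C1-C6 drops to a single bond, C8-C1 rises to a double bond, and C8-N5 drops to a single bond. For the hydrogen member the whole step reads `C/[N:5]=[C:8](N)/[CH:1]=[CH:6]/C>>C[N:5]1[C:8](N)=[CH:1][CH:6]1C`.

What would one expect from the hydroxy group? The forecaster reasoned that its lone pair would feed into the C1-C6 double bond of the open chain and stabilize the starting material. It reasoned that this help would be given up as C6 turns into a saturated ring carbon. The forecaster argued that the same donation would put extra electron density on C6, and that N5 should pair less willingly with such a carbon. In the product the hydroxy group was expected to compete with the amino group next door and add nothing. The forecaster concluded that the hydroxy member would start from a better stabilized chain and face the taller barrier, with the gap expected to stay small.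

Now the energies, for which barriers are counted from the minimum at the reactant end of the path; unless something else is named they are given in electronic energy, in the gas phase, at ωB97M-V/def2-TZVP//B3LYP-D3(BJ)/def2-SVP. On the order of the two barriers, the blind forecast that the hydrogen member would have the lower barrier holds: the barrier in electronic energy above the minimum at the reactant end of the path at ωB97M-V/def2-TZVP//B3LYP-D3(BJ)/def2-SVP in the gas phase for the hydroxy member, 52.7 kcal/mol, is higher than that for the hydrogen member, 46.5 kcal/mol. The calculation finds that the barrier in electronic energy above the minimum at the reactant end of the path at ωB97M-V/def2-TZVP//B3LYP-D3(BJ)/def2-SVP in the gas phase of the hydroxy member lies 6.2 kcal/mol above that of the hydrogen member. On the size of that difference, the blind forecast of 2.0 kcal/mol for the gap by which the hydrogen member would lie below the other, both barriers taken in electronic energy above the minimum at the reactant end of the path at ωB97M-V/def2-TZVP//B3LYP-D3(BJ)/def2-SVP in the gas phase, came out 4.2 kcal/mol too small.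

Next comes where the step ends: the calculation finds that the reaction energy in electronic energy between the minima at the two ends of the path at ωB97M-V/def2-TZVP//B3LYP-D3(BJ)/def2-SVP in the gas phase for the hydrogen member, 19.2 kcal/mol, is lower than that for the hydroxy member, 25.0 kcal/mol. As for the place of the saddle point on the path, the transition state is central in both members.

The two ends of the new bond are the atoms to look at next, and here by bond order is meant the Wiberg bond order in the IAO basis, by charge the IAO charge, at B3LYP-D3(BJ)/def2-SVP. At the nitrogen end the calculation finds that the charge on N5 at the transition state of the hydrogen member, -0.33 e, and that at the transition state of the hydroxy member, -0.31 e, are about the same. At the carbon end, beside the changed group, it finds that the charge on C6 at the transition state of the hydrogen member, 0.04 e, is more positive than that at the transition state of the hydroxy member, -0.01 e.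

Which charge on C6 goes with the lower barrier in this pair?

In this pair the lower barrier in electronic energy above the minimum at the reactant end of the path at ωB97M-V/def2-TZVP//B3LYP-D3(BJ)/def2-SVP in the gas phase goes with the more positive charge on C6 at the transition state.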